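`C=C[C:1](=O)[O:4][CH:5](C)[O:6]O`

The bonds to be made and broken are C1-O6, C1-O4 and C5-O6: what does the step `C=C[C:1](=O)[O:4][CH:5](C)[O:6]O>>C[CH:5]=[O:4].C=C[C:1](=O)[O:6]O` do with them, and what barrier does it carry?

By its class are meant the steps of two public data sets, computed anew, that share its pattern of bonds formed, broken and changed in order between the same elements.

The reactant `C=C[C:1](=O)[O:4][CH:5](C)[O:6]O` is a single neutral molecule with no ring, an acrylate ester. C1 is the carbonyl carbon of the ester group: it bears the doubly bonded oxygen, the vinyl group and O4. O4 is the ester oxygen, the link between C1 and C5. C5 is a carbon with four single bonds, to O4, to O6, to a methyl group and to one hydrogen. O6 stands on C5 and carries the outer oxygen of the hydroperoxy group, which bears the terminal hydrogen. So C5 bears two oxygens, and O4 and O6 are linked through C5 alone.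

In the step one bond forms and two break. C1-O6 forms, which joins the carbonyl carbon to the inner peroxide oxygen. C1-O4 breaks, which cuts the ester link. C5-O6 breaks, which takes the hydroperoxy group off C5. C5-O4 rises to a double bond. All these changes fall on the same four atoms, and at the saddle point C1, O4, C5 and O6 form a ring of four atoms. The vinyl group, the carbonyl oxygen on C1, the methyl group and the hydrogen on C5, and the oxygen-oxygen bond at O6 stand outside the list of changing bonds.

Two neutral molecules result. `C[CH:5]=[O:4]` is acetaldehyde, with O4 now the carbonyl oxygen on C5. `C=C[C:1](=O)[O:6]O` is peroxyacrylic acid, with C1 now bearing O6 in place of O4.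

Electronic energies in the gas phase, barriers from the minimum at the reactant end of the path; both levels on geometries from B3LYP-D3(BJ)/def2-SVP. 57.6 kcal/mol at M06-2X/def2-TZVP, 53.9 kcal/mol at ωB97M-V/def2-TZVP: this step's barrier moves by -3.7 kcal/mol between the two. Over 112 steps of the class, computed alike, that change has a median of -3.6 kcal/mol; its middle eight tenths run from -5.0 kcal/mol to -2.8 kcal/mol: this step lies inside that span. The barrier at M06-2X/def2-TZVP with the class's median added came within 1.4 kcal/mol of the barrier at ωB97M-V/def2-TZVP in eight of ten or more of these steps: allow for as much on a next step of the class. On this step itself 57.6 kcal/mol with the median added gives 54.0 kcal/mol, 0.1 kcal/mol from the 53.9 kcal/mol at ωB97M-V/def2-TZVP: within that allowance; with nothing added the two barriers lie 3.7 kcal/mol apart; this step is one of the 112 steps counted.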